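Look first at what is drawn. Both molecules are six-membered rings: `C[C@H:2]1[CH:6]=[CH:4][CH2:5][N:8]=[N:7]1` for the methyl member and `N#CC[C@@H:2]1[CH:6]=[CH:4][CH2:5][N:8]=[N:7]1` for the cyanomethyl member. In each ring, N7 and N8 share a double bond, and C4 and C6 share another. C2 joins N7 to C6, and C5 joins N8 to C4. What differs between the two? One group on C2: a methyl group in the first ring, a cyanomethyl group in the second. C5 carries two hydrogens and no group. Now write out the step: `C[C@H:2]1[CH:6]=[CH:4][CH2:5][N:8]=[N:7]1>>C/[CH:2]=[CH:6]\[CH:4]=[CH2:5].[N:8]#[N:7]`. The bonds C2-N7 and C5-N8 break, dinitrogen leaves and a diene remains. The varied group stands directly on C2, at one end of a breaking bond.

What would you guess from the structures alone? The forecaster reasoned that C2 should become slightly electron-poor as dinitrogen departs. It thought the methyl group would help the cleavage at C2 a little. The forecaster expected the cyanomethyl group to pull electron density from C2 through its methylene, and that should cost a little energy. The forecaster concluded that the methyl member would have a marginally lower barrier and that the two would be effectively the same.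

Now the calculation, and its ground rules: unless something else is named, an energy here is an electronic energy at ωB97M-V/def2-TZVP on geometries from B3LYP-D3(BJ)/def2-SVP in the gas phase, and a barrier is counted from the reactant at its lowest located minimum. The blind forecast that the two barriers would come out about the same does not hold: the barrier in electronic energy above the reactant at its lowest located minimum at ωB97M-V/def2-TZVP//B3LYP-D3(BJ)/def2-SVP in the gas phase for the cyanomethyl member, 17.3 kcal/mol, is higher than that for the methyl member, 15.7 kcal/mol. On the size of the gap, the blind forecast of 0.7 kcal/mol for the gap between the two barriers in electronic energy above the reactant at its lowest located minimum at ωB97M-V/def2-TZVP//B3LYP-D3(BJ)/def2-SVP in the gas phase came out 0.9 kcal/mol too small. Set the two members side by side: the barrier in electronic energy above the reactant at its lowest located minimum at ωB97M-V/def2-TZVP//B3LYP-D3(BJ)/def2-SVP in the gas phase of the cyanomethyl member lies 1.6 kcal/mol above that of the methyl member.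

What do the two transition states look like? You need one more convention here: bond orders are Wiberg bond orders in the IAO basis and charges are IAO charges, at B3LYP-D3(BJ)/def2-SVP. Take the two breaking bonds, C2-N7 and C5-N8, one member at a time. At the transition state of the methyl member, C5-N8 and C2-N7 are about equally far along. At the transition state of the cyanomethyl member, C2-N7 and C5-N8 are about equally far along. Where does that place the saddle point on the path? The transition state is central in both members. What else can you compare at that point? The two members are about the same in the mean share of their change in bond order that the two breaking bonds have made, the charge on C2, the charge on C5, the charge on N8, the charge on N7 and the synchronicity, all at the transition state.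

Where does the step end, once dinitrogen has gone? The reaction energy in electronic energy between the separate, relaxed molecules of the two sides at ωB97M-V/def2-TZVP//B3LYP-D3(BJ)/def2-SVP in the gas phase for the methyl member, -37.3 kcal/mol, is lower than that for the cyanomethyl member, -36.2 kcal/mol. One final comparison, for you to set beside the gap you have just seen: the barrier in electronic energy above the reactant at its lowest located minimum at B3LYP-D3(BJ)/def2-SVP in the gas phase for the methyl member, 11.9 kcal/mol, is lower than that for the cyanomethyl member, 13.9 kcal/mol.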